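The forecaster could see the two drawn structures, `C/[N:4]=[C:2](N)\[CH:8]=[CH:9]/C` and `C[N:4]1[CH:9](C)[CH:8]=[C:2]1N`, the list of bonds that change, and the method to be used. It could see no energy, no distance and no bond order from the calculation.

What do the structures say by themselves? N4 is doubly bonded to C2, C2 carries an amino group and is singly bonded to C8, and C8 is doubly bonded to C9, which bears a methyl group. In the product C9-N4 forms, so a ring of four atoms closes. C8-C9 drops to a single bond, C2-C8 rises to a double bond, and C2-N4 drops to a single bond. None of the drawn bonds is cut.

Where on the path would the transition state lie? The forecaster reasoned that closing a small ring should cost energy. It reasoned that the link between the amino group, the imine and the alkene would be given up on closure, which should add to that cost. The forecaster concluded that a closure paying such a price should have a late transition state.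

How long would the new bond be there? The forecaster pictured a separation that would contract toward an ordinary single bond between carbon and nitrogen. It reasoned that a late transition state should have this contact already fairly short.

How high would the barrier be? The forecaster argued that the reverse opening of the ring should itself carry a barrier. It reasoned that the forward direction would pay the cost of the product on top, so the climb was expected to be high.

Now the calculation. For what comes next, the bond orders are of Wiberg's kind, in the IAO basis and the charges are IAO charges, at B3LYP-D3(BJ)/def2-SVP. As for the course of the path, the path runs in one stage. The saddle point has a C9-N4 distance of 2.17 Å at the transition state, and the ring is closed with a C9-N4 distance of 1.51 Å at the product end of the path. In terms of bonding, C9-N4 stands at 53% of its change in bond order at the transition state. The other three ring bonds appear there as C8-C9 with a bond order of 1.33, C2-C8 with a bond order of 1.44 and C2-N4 with a bond order of 1.24.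

For the energies, energies are given in electronic energy at M06-2X/def2-TZVP//B3LYP-D3(BJ)/def2-SVP in the gas phase, unless something else is named, and a barrier is counted from the minimum at the reactant end of the path. The calculation gives a barrier of 65.1 kcal/mol in electronic energy above the minimum at the reactant end of the path at M06-2X/def2-TZVP//B3LYP-D3(BJ)/def2-SVP in the gas phase. For the closure as a whole it gives a reaction energy of 18.4 kcal/mol in electronic energy between the minima at the two ends of the path at M06-2X/def2-TZVP//B3LYP-D3(BJ)/def2-SVP in the gas phase.

On the length of the new bond: the blind forecast of 2.05 Å for C9-N4 at the transition state came out 0.12 Å too short, which counts as a hit.

On the place of the saddle point along the path: the blind forecast that the transition state would be late does not hold: this is a central transition state.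

On the height of the climb: the blind forecast of 42.0 kcal/mol for the barrier in electronic energy above the minimum at the reactant end of the path at M06-2X/def2-TZVP//B3LYP-D3(BJ)/def2-SVP in the gas phase came out 23.1 kcal/mol too low.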